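`[CoH:6]<-1(<-[C-:4]#[O+])(<-[C-]#[O+])(<-[P:3](c2ccccc2)(c2ccccc2)c2ccccc2)<-[CH2:1]=[CH:2]1CNC[C@@H](O)CON`

Next to the metal sit a hydride, H6, and a terminal alkene, C1 and C2, held side-on; C2 carries a chain with a secondary amine, a hydroxyl and an aminooxy group at its end. The step runs like this: `[CoH:6]<-1(<-[C-:4]#[O+])(<-[C-]#[O+])(<-[P:3](c2ccccc2)(c2ccccc2)c2ccccc2)<-[CH2:1]=[CH:2]1CNC[C@@H](O)CON>>[Co:6](<-[P:3](c1ccccc1)(c1ccccc1)c1ccccc1)(<-[C-:4]#[O+])(<-[C-]#[O+])[C@@H:2]([CH3:1])CNC[C@H](CON)O`. What happens here is a hydride shift from cobalt to the end carbon of a bound alkene. The ligands on Co6 at the start include triphenylphosphine and two carbon monoxide ligands. Structures and energies were obtained with OrbMol v2, which is a neural network potential; OrbMol v2 was fitted to ωB97M-V/def2-TZVPD, and a small network taught at this level on similar steps corrected geometries and energies alike. At the start P3 stands beside H6 on Co6, and at the end it still stands beside H6. C1-H6 forms, and Co6-H6 and Co6-C1 pass into an agostic contact.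

The forecaster saw the structures, the type of step, the method and a remark on the start, but no number. The forecaster reasoned that H6 had to migrate to the terminal carbon C1 while C2 stayed on Co6, leaving an electron-poor branched alkyl, probably held by a weak agostic contact from the new methyl group. It judged that the uncharged complex activated the alkene only moderately, and that back-donation from the electron-rich metal bearing the phosphine held the alkene firmly, a hold that had to be partly given up on the way up. It reasoned that the alkene had to turn into the plane of the Co6-H6 bond, a motion that is cheap at a five-coordinate cobalt centre but costly here, with the bulky phosphine beside H6 and the substituted alkene end pressed into the crowded ligand sphere. The forecaster also expected the chain on C2 to add strain as that carbon became a secondary alkyl centre, and it gave the remote amine, hydroxyl and aminooxy groups little direct role beyond small stabilising contacts. It judged hydride migration at metals such as cobalt to be generally easy and settled on a low to moderate barrier, part of it paid for by the turning and crowding. It expected a somewhat early to central saddle point, with the hydride still strongly held by Co6 as it leaned toward C1, the bond to the metal stretched a little and the gap to C1 still long.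

Barriers count from the first minimum, in gas-phase electronic energy. The calculation put the step at an 11.1 kcal/mol barrier. A single initial conformer stands behind the barrier. On the barrier the forecaster named 14.0 kcal/mol, which is 2.9 kcal/mol too high. The end lies at 0.4 kcal/mol against the start, which counts as level.

Turn now to the hydrogen in motion: at the saddle point C1-H6 is 1.63 Å, at the end 1.16 Å. The guess for C1-H6 in the transition structure, 1.68 Å, ended up 0.05 Å too long. On the metal side, Co6-H6 comes to 1.49 Å at the saddle, against 1.47 Å at the start and 1.75 Å at the end. On Co6-H6 at the saddle point the forecaster gave 1.54 Å, which is 0.05 Å too long. Co6-C1 is 2.04 Å at the start, 2.08 Å in the transition state and 2.20 Å at the end, and at the saddle point Co6-C2 is 2.05 Å, at the end 1.96 Å. At the transition state C2-C1 measures 1.41 Å; it is 1.40 Å at the start and 1.50 Å at the end. Co6-C4 moves from 1.81 Å through 1.78 Å at the saddle to 1.76 Å. At the transition state the angle C2-Co6-H6 comes to 85°, and at the saddle point the angle Co6-H6-C1 comes to 83°. At the start the alkene lies across the line from Co6 to H6, and at the transition state it is still partly turned. The drawing leaves it out, but at the end H6 and C1 are still held by Co6, an agostic contact.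

The complex was treated as a singlet at all three points. Forms with the ligands rearranged were not computed. No other reactive group of the molecule was examined. Electronic energies contain no zero-point energy, and a hydrogen moves in this step. Which carbon ends on cobalt was set by the drawing and not found by the calculation.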